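Study notes on one acyl shift, as drawn: `CC(C)(C)[C:4](=O)[O:5]/[C:2](C)=[N:8]/C>>CC(C)(C)[C:4](=O)[N:8](C)[C:2](C)=[O:5]`.

Start with what sits on each reacting atom. C4 is a carbonyl carbon, bonded to a tert-butyl group, to its carbonyl oxygen and to O5. O5 is the single oxygen link from C4 to C2. C2 carries a methyl group and has a double bond to N8, and N8 carries a methyl group of its own. So the reactant reads as a chain C4, O5, C2, N8, with the acyl group on oxygen and the nitrogen at the other end. Neither side of the drawing has a formal charge.

Now the product. N8 has three single bonds: to its methyl group, to C2 and to C4. C2 has become a carbonyl carbon, still bearing its methyl group, with O5 as its carbonyl oxygen. C4 keeps the tert-butyl group and its carbonyl oxygen, which carries no label and stays doubly bonded on both sides. That makes two carbonyl groups on one nitrogen, an imide. Both sides hold the same atoms, so the two structures are isomers.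

What has to change? The acyl group passes from O5 to N8. N8-C4 forms and O5-C4 breaks. C2-O5 rises to a double bond and C2-N8 drops to a single bond. Seen from C2, the neighbours stay the same three, and the double bond changes partner. Seen from C4, one neighbour is exchanged, O5 for N8. No bond to a methyl group or to the tert-butyl group changes. How high is the saddle point of this shift?

Each number in a solvent rests on single points at the gas-phase geometries, in electronic energy at B3LYP-D3(BJ)/def2-SVP, and is set against the gas phase; the barrier is counted from the minimum at the reactant end of the path; up to 0.5 kcal/mol counts as about the same.

For this saddle point the calculation finds a barrier of 14.6 kcal/mol in the gas phase.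

In the conductor-like model acetonitrile lowers the barrier by 1.7 kcal/mol and toluene lowers it by 0.8 kcal/mol.

In SMD acetonitrile lowers the barrier by 1.4 kcal/mol and toluene lowers it by 0.9 kcal/mol.

The conductor-like model and SMD lie within 0.5 kcal/mol of each other in the barrier, for each solvent.

Charges are IAO charges.

The labelled atoms are C2, the carbon bearing the methyl group; C4, the carbonyl carbon bearing the tert-butyl group; O5, the oxygen linking C4 and C2 in the reactant; and N8, the nitrogen bearing the other methyl group; at them N8-C4 forms, O5-C4 breaks, C2-O5 rises to a double bond and C2-N8 drops to a single bond.

Signs aside, the labelled atoms bear about as much charge at the transition state as at the reactant end of the path.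

Of every 100 steps computed alike whose labelled atoms bear about as much charge, signs aside, at the transition state, acetonitrile in the conductor-like model lowers the barrier in 51, leaves it about the same in 33 and raises it in 16: this step is one of the 51 with the lower barrier; in SMD acetonitrile lowers this step's barrier.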